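I start with what the forecaster could see. It had the two drawn structures, the list of bonds that change, the method and the medium. It had no energy, no length and no charge from any calculation.

The structures first. I read `C[S-:2].CC(=O)[CH2:9][Br:3]>>CC(=O)[CH2:9][S:2]C.[Br-:3]` from left to right. A sulfur anion with one methyl group meets a ketone that carries a bromine on the carbon next to its carbonyl group. To fix the names, partner A is `C[S-:2]`, which bears S2, and partner B is `CC(=O)[CH2:9][Br:3]`, which bears Br3 and C9. S2-C9 forms. C9-Br3 breaks. Bromide leaves as an anion, and the formal negative charge passes from sulfur to bromine.

Now the forecast, step by step. The forecaster pictured an attack of the sulfur on the carbon from the side opposite the bromine. It reasoned that the neighbouring carbonyl group would make the carbon electron-poor. It also thought that the carbonyl pi system could stabilise the partly bonded arrangement at the top. The forecaster argued that a soft, polarizable nucleophile paired with a soft leaving group should keep the barrier down. The medium, it thought, would solvate the anion only moderately. Counting from the complex, the forecaster expected a barrier below that of a simple primary alkyl bromide.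

For the geometry, the forecaster assumed that both partial bonds would be stretched by a like proportion over their normal values. It expected the two distances at the top to come out equal. As to position, the forecaster reasoned that the reaction should release energy and that bromide should leave readily. Its guess was a central transition state.

I turn to the calculation and begin with geometry. I take the forming bond and ask how close the sulfur has come. The optimised saddle point has S2-C9 measuring 2.73 Å at the transition state. For this distance, the forecast of 2.45 Å for S2-C9 was 0.28 Å too short. At the far end I find S2-C9 measuring 1.84 Å at the product end of the path.

Then the breaking bond. It starts with C9-Br3 measuring 2.09 Å at the reactant end of the path. At the top the calculation has C9-Br3 measuring 2.21 Å at the transition state. The forecast of 2.45 Å for C9-Br3 was 0.24 Å too long.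

Is this a true saddle point? The vibrational analysis shows a single imaginary frequency of 217i cm-1. In that motion S2-C9 makes up 51% of the stretching of the two forming and breaking bonds in the imaginary mode.

Now I need energies, and a convention for them. I fix it once: unless something else is named, an energy here is an enthalpy at ωB97M-V/def2-TZVP on geometries from B3LYP-D3(BJ)/ma-def2-SVP (with p functions on hydrogen) in a conductor-like polarizable continuum model of acetonitrile, and a barrier is counted from the complex of the two partners; the geometries were optimised in that medium too. How high is the climb from the complex? I check a second functional beforehand, which yields a 0.8 kcal/mol barrier in enthalpy above the complex of the two partners at M06-2X/def2-TZVP//B3LYP-D3(BJ)/ma-def2-SVP (with p functions on hydrogen) in a conductor-like polarizable continuum model of acetonitrile. The reference value is a 1.1 kcal/mol barrier in enthalpy above the complex of the two partners at ωB97M-V/def2-TZVP//B3LYP-D3(BJ)/ma-def2-SVP (with p functions on hydrogen) in a conductor-like polarizable continuum model of acetonitrile. On the height of the step, the blind forecast of 11.0 kcal/mol for the barrier in enthalpy above the complex of the two partners at ωB97M-V/def2-TZVP//B3LYP-D3(BJ)/ma-def2-SVP (with p functions on hydrogen) in a conductor-like polarizable continuum model of acetonitrile was 9.9 kcal/mol too high. Beyond the top lies a reaction energy of -42.3 kcal/mol in enthalpy between the minima at the two ends of the path at ωB97M-V/def2-TZVP//B3LYP-D3(BJ)/ma-def2-SVP (with p functions on hydrogen) in a conductor-like polarizable continuum model of acetonitrile.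

What does it cost to bring the two partners into shape? I look at each one alone. Here the electronic distortion energy of partner A at B3LYP-D3(BJ)/ma-def2-SVP (with p functions on hydrogen) in a conductor-like polarizable continuum model of acetonitrile, 0.3 kcal/mol, is smaller than that of partner B, 9.6 kcal/mol. Against this cost stands an electronic interaction energy of -15.5 kcal/mol between the two distorted partners at the transition state at B3LYP-D3(BJ)/ma-def2-SVP (with p functions on hydrogen) in a conductor-like polarizable continuum model of acetonitrile.

Which way do the electrons go? I compare the two orbital pairings, and the gap from the HOMO of partner B to the LUMO of partner A at B3LYP-D3(BJ)/ma-def2-SVP (with p functions on hydrogen), 8.1 eV, is larger than the gap from the HOMO of partner A to the LUMO of partner B at B3LYP-D3(BJ)/ma-def2-SVP (with p functions on hydrogen), 3.0 eV. From here on I need charges and bond orders, and a definition: by bond order is meant the Wiberg bond order in the IAO basis, by charge the IAO charge, at B3LYP-D3(BJ)/ma-def2-SVP (with p functions on hydrogen). At the saddle point partner A has given up 0.45 e of charge at the transition state.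

The remaining question is where on the path the top sits. The sulfur contact shows an S2-C9 bond order of 0.20 at the transition state. The bond to bromine keeps a C9-Br3 bond order of 0.67. Expressed as progress, the two forming and breaking bonds have made 14% of their change in bond order on average. As for the position of the saddle point, the blind forecast that the transition state would be central does not hold: this is an early transition state.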